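The question: how high is the barrier of the step `C(C[C@@H](n1c(nc2c(ccnc12)-c1c(C)n[c:3](O)[cH:4][cH:5]1)CC)C)C.[CH3:1]>>n1c2c(ccnc2n([C@H](CCC)C)c1CC)C1=[CH:5][C@@H:4]([C:3](N=C1C)O)[CH3:1]`, and how long is C4-C1 at its transition state?

The drawing shows an addition of a small carbon radical to a ring carbon of a six-membered aromatic ring.

The forecaster saw only the structures, the bonds that change, the level and the medium; it saw no number from the calculation. In the substrate, C4 is a ring carbon bearing one hydrogen, and it lies between C3 and C5. C3 bears the hydroxyl group and is bonded to the ring nitrogen. C5 is bonded to the ring carbon that carries the fused heteroaryl substituent. C4-C1 is the one bond drawn as forming, and no bond is drawn as breaking. In the product, C4 carries the methyl group and one hydrogen, and C3 is drawn as the radical centre.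

The forecaster reasoned that the methyl radical is fairly unselective and only weakly polar. It expected the barrier to resemble that for addition to a simple benzene ring, with the lost aromatic stabilization as its cost. The forecaster thought C4 open to attack, with the fused substituent two atoms away. It reasoned that oxygen donation should raise the electron density at C4. It also expected the hydroxyl group and the ring nitrogen to stabilize the radical developing at C3. Both effects should lower the barrier slightly relative to benzene. It thought weak long-range attraction in this large substrate might lower the barrier a little further. The forecaster expected the step to release energy, though not strongly, and it expected an early transition state with a long forming bond.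

For the answer, counting starts at the separate molecules, in gas-phase electronic energy. The source of both geometries and energies is the neural network potential OrbMol v2.

In the calculation this step has a barrier that comes to 8.2 kcal/mol. The blind guess of 7.0 kcal/mol for the barrier came out 1.2 kcal/mol too low. Next comes a -18.4 kcal/mol reaction energy between the separated, relaxed molecules of both sides. The path was traced from one starting conformer.

For the two ring bonds at C4, the computed structures give C4-C3 of length 1.39 Å at the reactant end of the path and C5-C4 at 1.38 Å in the path's first minimum. Beside them stand C4-C3 at 1.42 Å at the saddle and C5-C4 at 1.40 Å at the saddle point. The remaining pair is C4-C3 at 1.50 Å at the path's end and C5-C4 at 1.49 Å at the product end.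

The new bond appears as C4-C1 at 1.55 Å at the end of the path, and the length in question is C4-C1 at 2.20 Å in the transition structure. The forecast of 2.30 Å for C4-C1 turned out 0.10 Å too long. The potential stands in for ωB97M-V in def2-TZVPD. One shift fitted to DFT on related steps raised the energy of the separated reactants by four tenths of a kcal/mol.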